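Three bonds are made or broken in `CC[S:9]([CH2:5][CH3:3])=[N:8]C(=O)c1ccc(Br)cc1>>[CH2:3]=[CH2:5].CC[S:9][NH:8]C(=O)c1ccc(Br)cc1`: H3-N8 forms, H3-C3 breaks and C5-S9 breaks. As drawn, from left to right, this step is a syn elimination of a sulfilimine over five centres, the nitrogen taking the beta hydrogen, giving an alkene and a sulfenamide. The reactant is a single molecule built round S9. That sulfur carries two ethyl groups and is drawn with a double bond to N8. One of the two ethyl groups holds the named atoms: its methylene carbon C5 is bonded to S9, and its methyl carbon C3 bears H3 and two further hydrogens. The other ethyl group stands on S9 with no label. N8 carries one substituent in the reactant, an acyl group: a carbonyl carbon bonded to N8 on one side and to a benzene ring on the other, with bromine para to that carbonyl carbon on the ring. N8 bears no hydrogen as drawn. H3 stands on C3, and C3 lies two bonds from S9 and three bonds from N8, by way of C5. Two molecules form from the one. C3-C5 rises to a double bond, and C3 and C5 each bear two hydrogens in the alkene. In the sulfenamide, S9 bears one ethyl group and a single bond to nitrogen, and N8 bears the former H3 beside the acyl group. One level throughout, B3LYP-D3(BJ)/def2-SVP, gas phase, geometries and harmonic frequencies included; in this class one molecule passes through the saddle point; each barrier is taken from the reactant at its lowest located minimum. At absolute zero the vibrations still hold energy, the zero-point energy; its change up to the saddle point corrects the electronic barrier. With zero-point energy the barrier of this step reads 22.0 kcal/mol, in electronic energy 25.9 kcal/mol: they differ by the correction, -3.9 kcal/mol. Among 95 steps of this class the correction runs from -3.9 kcal/mol to -3.5 kcal/mol in four cases of five, with -3.7 kcal/mol as its median; the step told here lies at the lower end of that range. Taking 3.7 kcal/mol off the electronic barrier of each of these steps gave the one with zero-point energy to within 0.2 kcal/mol in at least four cases in five: the margin to keep. On this step the rule predicts 22.2 kcal/mol, the calculation finds 22.0 kcal/mol, 0.2 kcal/mol away, inside the margin. B3LYP-D3(BJ)/def2-SVP puts this step's electronic barrier too low: on the same geometries ωB97M-V/def2-TZVP gives 37.1 kcal/mol.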